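`O=[S@:3]1[CH2:8][CH:9]=[CH:1][C@H:2](c2ccc(Br)cc2)[O:5]1`

Let us start with the ring of atoms in which the bonds change: at the saddle point the reacting atoms form a ring of six, S3, C8, C9, C1, C2 and O5, and the calculation has that saddle point as endo.

We write the step on the board as `O=[S@:3]1[CH2:8][CH:9]=[CH:1][C@H:2](c2ccc(Br)cc2)[O:5]1>>O=[S:3]=[O:5].Brc1ccc(/[CH:2]=[CH:1]\[CH:9]=[CH2:8])cc1`. Now we read the drawing. In the reactant, S3 carries a doubly bonded oxygen outside the ring and is tied to O5 and to the methylene end C8, while C2 carries the bromophenyl group and is tied to O5. C8-S3 breaks, and C2-O5 breaks. O5-S3 rises to a double bond. C8-C9 rises to a double bond, and so does C1-C2, while C9-C1 drops to a single bond. The sulfur leaves with both of its oxygens, and the four carbons stay behind as an open chain.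

The step drawn here, read from left to right, is a retro-hetero-Diels-Alder loss of sulfur dioxide from a sultine to a diene.

The saddle point and the minima on both sides are optimised at B3LYP-D3(BJ)/def2-SVP, and every other level here is a single point on those geometries. What does each change of level do to the barrier of this step? How high is the barrier at each level? And what is the energy of the reaction at each of them?

One convention goes on the board now: what follows is electronic energy at B3LYP-D3(BJ)/def2-SVP in the gas phase wherever nothing else is named, with each barrier counted from the reactant at its lowest located minimum.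

We begin with a change of basis set alone: in electronic energy in the gas phase, the change from B3LYP-D3(BJ)/def2-SVP to B3LYP-D3(BJ)/6-31G(d)//B3LYP-D3(BJ)/def2-SVP lowers the barrier, counted from the reactant at its lowest located minimum, by 1.4 kcal/mol. Next comes a change of functional alone: in electronic energy in the gas phase, the change from B3LYP-D3(BJ)/def2-SVP to ωB97X-D/def2-SVP//B3LYP-D3(BJ)/def2-SVP raises the barrier, counted from the reactant at its lowest located minimum, by 8.6 kcal/mol. The third change touches both functional and basis set: in electronic energy in the gas phase, the change from B3LYP-D3(BJ)/def2-SVP to ωB97X-D/def2-TZVP//B3LYP-D3(BJ)/def2-SVP raises the barrier, counted from the reactant at its lowest located minimum, by 4.2 kcal/mol.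

Where does that put the barrier itself? With the saddle point and the minima on both sides kept as optimised at B3LYP-D3(BJ)/def2-SVP, the barrier in electronic energy above the reactant at its lowest located minimum in the gas phase comes to 20.0 kcal/mol at B3LYP-D3(BJ)/def2-SVP, 18.6 kcal/mol at B3LYP-D3(BJ)/6-31G(d), 28.6 kcal/mol at ωB97X-D/def2-SVP and 24.2 kcal/mol at ωB97X-D/def2-TZVP.

Now we turn to the two sides of the drawing, with the sulfur dioxide and the diene taken apart. For the step as written we have a 12.3 kcal/mol reaction energy in electronic energy between the separate, relaxed molecules of the two sides at B3LYP-D3(BJ)/def2-SVP in the gas phase. Beside it we write a 10.8 kcal/mol reaction energy in electronic energy between the separate, relaxed molecules of the two sides at B3LYP-D3(BJ)/6-31G(d)//B3LYP-D3(BJ)/def2-SVP in the gas phase. The next line on the board is a 15.0 kcal/mol reaction energy in electronic energy between the separate, relaxed molecules of the two sides at ωB97X-D/def2-SVP//B3LYP-D3(BJ)/def2-SVP in the gas phase. We close with a 4.9 kcal/mol reaction energy in electronic energy between the separate, relaxed molecules of the two sides at ωB97X-D/def2-TZVP//B3LYP-D3(BJ)/def2-SVP in the gas phase.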